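Notes to self, one step: `N#Cc1cccc(/[N:7]=[CH:9]/[CH:1]=[N+:8]=[N-:6])c1>>N#Cc1cccc(-[n:7]2[cH:9][cH:1][n:8][n:6]2)c1`. As drawn, from left to right, this step is a ring closure of an alpha-diazoimine to a 1,2,3-triazole. N7-N6 is the bond that has to be made, and the drawing has no bond that has to be broken outright. In the reactant, N7 and N6 are the two ends of an open chain of five atoms, running N7, C9, C1, N8, N6. N7 is the imine nitrogen. It carries a phenyl ring with a cyano group meta to the point of attachment, and it is double-bonded to C9. C9 has one hydrogen and a single bond to C1. C1 also has one hydrogen and is the carbon of the diazo group, double-bonded to N8, which is double-bonded in turn to the terminal N6. N8 has the formal plus charge, and N6 has the formal minus charge and no other substituent. Along the chain, N7-C9 drops to a single bond, C9-C1 rises to a double bond and C1-N8 drops to a single bond. New in the product is a five-membered aromatic ring closed by N7-N6: N7 now bears the aryl group, C9 and N6 as a ring nitrogen, and the formal charges are gone.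

Electronic energies in the gas phase, barriers from the minimum at the reactant end of the path; both levels on geometries from B3LYP-D3(BJ)/def2-SVP. The barrier of this step: 7.8 kcal/mol at B3LYP-D3(BJ)/def2-SVP; 10.0 kcal/mol at ωB97M-V/def2-TZVP; the move, +2.2 kcal/mol. For that change the class's median is +2.3 kcal/mol over 35 steps computed alike; eight of ten lie between +2.1 kcal/mol and +2.3 kcal/mol; this step lies inside that span. The barrier at ωB97M-V/def2-TZVP of a next step computed alike is estimated by its barrier at B3LYP-D3(BJ)/def2-SVP with the class's median added, give or take 0.2 kcal/mol: eight of ten or more of the counted steps lay inside. Taken as it is, this step's barrier at B3LYP-D3(BJ)/def2-SVP misses the one at ωB97M-V/def2-TZVP by 2.2 kcal/mol; with the median added the sum reads 10.1 kcal/mol and misses by 0.1 kcal/mol: within the allowance. The 35 steps counted include this step.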